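Start with what the drawing itself vouches for, the groups on the reacting atoms: `O=[C:8]([CH:6]=[N+:5]=[N-:2])[CH2:3]CC1CCCC1>>[N:2]#[N:5].O=[C:8]=[CH:6][CH2:3]CC1CCCC1`. C8 carries the carbonyl oxygen and has two carbon neighbours, C6 and C3. C6 carries one hydrogen and holds the diazo group, with N5 bound to it and N2 at the outer end. C3 is a methylene carbon. It is bonded to a second methylene group, and that group is bonded to a ring. That ring is saturated and has five carbons, and none of its bonds changes in the drawing.

Comparing the two sides gives the bookkeeping. On the right C3 is bound to C6 and has lost C8, so C3-C6 forms and C3-C8 breaks. C6-N5 breaks as well, and N5 and N2 leave as `[N:2]#[N:5]`, with N5-N2 risen to a triple bond. C8 keeps its oxygen and C8-C6 rises to a double bond, which gives `O=[C:8]=[CH:6][CH2:3]CC1CCCC1`. One bond forms and two break, and the methylene carbon C3 has moved from C8 to C6.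

The step drawn here, read from left to right, is a Wolff rearrangement.

The drawing names the bonds and stops there. What else has to be known? How high is the climb from `[N-:2]=[N+:5]=[CH:6][C:8](=O)[CH2:3]CC1CCCC1`? Where on the path does the transition state lie? Do C6-N5, C3-C6 and C3-C8 change together or one after the other? And how do the two ends of the path compare in energy? Each of these needs a number, and each will have to wait for one.

Two conventions come ahead of any number. What follows is electronic energy at B3LYP-D3(BJ)/def2-SVP in the gas phase wherever nothing else is named, with each barrier counted from the minimum at the reactant end of the path. The bond orders are of Wiberg's kind, in the IAO basis.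

Where, then, is the top of the climb? In the calculation, the transition state lies at 35% of the stretch of the path in which the bonds change, and judged by how far the bond changes have come, the transition state is early. What does the molecule look like up there? The bonds to watch are the link from C6 to N5 and the two links at C3. 35% into the stretch of the path in which the bonds change, the electronic energy at B3LYP-D3(BJ)/def2-SVP in the gas phase stands at 43.0 kcal/mol above the minimum at the reactant end of the path; C3-C6 is 2.23 Å long (bond order 0.18), C3-C8 is 1.60 Å long (0.79), C6-N5 is 2.11 Å long (0.25).

How much does that top cost? The climb to the transition state comes out as a 43.0 kcal/mol barrier in electronic energy above the minimum at the reactant end of the path at B3LYP-D3(BJ)/def2-SVP in the gas phase. Beside it stands a 34.1 kcal/mol barrier in electronic energy above the minimum at the reactant end of the path at ωB97M-V/def2-TZVP//B3LYP-D3(BJ)/def2-SVP in the gas phase.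

Past the top, how much of the link from C6 to N5 is left, and what has happened at C3? 50% into the stretch of the path in which the bonds change, the electronic energy at B3LYP-D3(BJ)/def2-SVP in the gas phase stands at 41.0 kcal/mol above the minimum at the reactant end of the path; C3-C6 is 2.09 Å long (bond order 0.34), C3-C8 is 1.68 Å long (0.63), C6-N5 is 2.38 Å long (0.09).

That leaves the sequence, which one look at one point cannot give. On the sequence, along the path C6-N5 changes before C3-C6, and along the path C3-C8 lags behind C6-N5. Bond by bond, C6-N5 reaches half of its change at 17% of the stretch of the path in which the bonds change, C3-C6 reaches half of its change at 62% of that stretch, and C3-C8 reaches half of its change at 58% of that stretch.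

Which carbon does C3 hold at the close of the stretch, C6 or C8? 99% into the stretch of the path in which the bonds change, the electronic energy at B3LYP-D3(BJ)/def2-SVP in the gas phase stands at 2.5 kcal/mol below the minimum at the reactant end of the path; C3-C6 is 1.57 Å long (bond order 0.90), C3-C8 is 2.16 Å long (0.08), C6-N5 is 2.95 Å long (0.00). At 99% of that stretch the path is not yet at its end: the energy there lies 21.3 kcal/mol above the minimum at the product end of the path. The calculation finds a reaction energy in electronic energy between the minima at the two ends of the path at B3LYP-D3(BJ)/def2-SVP in the gas phase that comes to -23.8 kcal/mol. With the geometries unchanged, a better level, ωB97M-V/def2-TZVP, gives this step a reaction energy of -33.8 kcal/mol.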